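What does the step `C/[C:4](c1cccc(C(F)(F)F)c1)=[S+:7]\[O-:2].FC(F)(F)[C:1]#[CH:3]>>C[C@@:4]1(c2cccc(C(F)(F)F)c2)[S:7][O:2][CH:3]=[C:1]1C(F)(F)F` make and break, and what does its barrier come to?

As drawn, from left to right, this step is a 1,3-dipolar cycloaddition of a sulfine (a thiocarbonyl oxide) to an alkyne.

Two bonds have to be made, C4-C1 and O2-C3. None has to be broken outright: C4-S7 drops to a single bond and C1-C3 drops to a double bond. Between S7 and O2 the drawing has a single line on both sides of the arrow.

The sulfine supplies three of the reacting atoms. Its carbon, C4, carries a methyl group and a phenyl ring, and that ring bears a trifluoromethyl group at the meta position. C4 is doubly bonded to S7, which bears a formal positive charge. S7 holds O2, which bears a formal negative charge and has no other neighbour. S7 has no carbon neighbour other than C4.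

The alkyne supplies the other two reacting atoms, and it is a molecule of three carbons. C1 and C3 are joined by the triple bond. C1 carries a trifluoromethyl group, and C3 is the terminal carbon with one hydrogen. The two ends of the sulfine, C4 and O2, therefore meet the two ends of the alkyne as drawn: C4 pairs with the carbon that has the trifluoromethyl group, and O2 pairs with the carbon that has the hydrogen.

The product is a neutral ring of C4, S7, O2, C3 and C1, and its one double bond lies between C1 and C3. C4 is now a saturated stereocentre bearing the methyl group, the aryl ring, S7 and C1, and the drawing gives it one definite configuration. O2 now links S7 to C3.

Counted from the separated molecules; in this class two molecules meet at the saddle point; all at B3LYP-D3(BJ)/def2-SVP, geometries and harmonic frequencies too, as ideal gases at 298.15 K and 1 atm each. The Gibbs free energy of activation is the electronic barrier plus the changes in zero-point energy and thermal enthalpy, plus the entropy term, which is minus the temperature times the change in entropy. In electronic energy 6.8 kcal/mol, in free energy 20.9 kcal/mol: this reaction's correction comes to +14.1 kcal/mol. Two molecules become one unit at the saddle point, so free motion turns into vibration: the entropy term alone comes to +13.6 kcal/mol. 615 reactions counted for the class: a median correction of +13.8 kcal/mol, four in five between +12.6 kcal/mol and +15.3 kcal/mol; here it lies inside that range. What to try on a further reaction of the class: add 13.8 kcal/mol, allow a margin of 1.5 kcal/mol; at least four cases in five stayed inside that. This reaction's own sum, 20.6 kcal/mol, misses the computed 20.9 kcal/mol by 0.3 kcal/mol: inside the margin.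

How often such an estimate holds was counted on some computed cases of the class; for further cases it may hold less often.

The def2-SVP basis is too small for the bonds of oxidised sulfur. This step's electronic barrier is better taken from ωB97M-V/def2-TZVP, which on the same geometries gives 17.3 kcal/mol.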